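Which bonds change between the two sides of this step, and how large is its reaction energy?

Start with what sits at the reacting atoms, as the drawing has it: `C/[N:7]=[C:1](\c1ccc(C2OCCO2)cc1)[N:5]=[N+:4]=[N-:8]>>C[n:7]1[c:1](-c2ccc(C3OCCO3)cc2)[n:5][n:4][n:8]1`. As drawn, from left to right, this step is an azide-tetrazole ring closure. On the left, a methyl group stands on N7, the nitrogen of the double bond N7-C1. C1 carries a benzene ring, and that ring bears a dioxolane ring at the position para to C1. The azide chain is attached to C1 through N5. N4 is the middle atom of that chain, with a formal plus charge, and N8 is its far end, with a formal minus charge.

The new bond on the product side is N7-N8, between the methyl-bearing nitrogen and the azide end. No bond breaks in the drawing, and reactant and product are made of the same atoms. N7 has two neighbours on the left and three on the right, and N8 has one on the left and two on the right. The product has a five-membered ring of one carbon and four nitrogen atoms. Its atoms, in ring order, are N7, C1, N5, N4 and N8. Written with alternating single and double bonds, N7-C1 and N5-N4 each drop to a single bond and C1-N5 rises to a double bond. The formal charges on N4 and N8 are gone from the product as drawn.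

The class is one in which one molecule becomes another; the two reaction energies told here are taken between the reactant and the product, each at its lowest located minimum, as the product side's energy less the reactant side's; energies, geometries and harmonic frequencies alike come from B3LYP-D3(BJ)/def2-SVP, gas phase; each species counts as an ideal gas at 1 atm, 298.15 K. In electronic energy the reaction energy is -18.2 kcal/mol, in free energy -14.2 kcal/mol: this step's correction comes to +4.0 kcal/mol. Zero-point energy and thermal enthalpy give +1.0 kcal/mol of the correction, the entropy term +3.0 kcal/mol. Across all classes, over 14,077 computed steps in which one molecule becomes another (none larger than 26 non-hydrogen atoms), the middle one of the corrections is 0.0 kcal/mol; four in five stay between -1.7 kcal/mol and +2.8 kcal/mol; for any such step of a class not counted here the electronic reaction energy stands as the estimate; margin 2.8 kcal/mol. Counting this class alone, 401 steps give a median correction of +2.2 kcal/mol, four in five between +1.9 kcal/mol and +2.7 kcal/mol; the step told here stands over that range. To estimate the reaction energy in free energy of a further step of this class, add 2.2 kcal/mol to its electronic reaction energy and allow 0.5 kcal/mol, as far as that range reaches from the median; the two margins come from how far the corrections scatter; the error of the level itself is in neither. This step by the coarser rule: -18.2 kcal/mol unchanged, against -14.2 kcal/mol from the calculation, a gap of 4.0 kcal/mol, outside that rule's margin of 2.8 kcal/mol. By the class's rule the estimate is -18.2 kcal/mol plus 2.2 kcal/mol, or -16.0 kcal/mol: a gap of 1.8 kcal/mol to the computed -14.2 kcal/mol, outside that rule's margin of 0.5 kcal/mol; on this step the class's rule is the closer of the two.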